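In the drawn reaction `[OH+]=C(/[CH:9]=[CH:5]/F)/[CH:1]=[CH:8]/Cl>>OC1=[CH:1][C@H:8](Cl)[C@@H:5](F)[CH+:9]1`, a fluorine atom sits on C5 and a chlorine atom sits on C8, and each of these two carbons also carries one hydrogen. Next to them stand C9 and C1, each with one hydrogen, and both are joined to the same unlabelled carbon, which bears the oxygen. The step drawn here, read from left to right, is a Nazarov cyclisation.

What is the molecule on the left? It is an open chain of five carbon atoms with a protonated carbonyl group at its centre: the central carbon is doubly bonded to an oxygen that carries a hydrogen and the formal positive charge. On one side of that carbon runs the double bond C5-C9, and on the other side runs the double bond C1-C8. The chain ends in C5 with its fluorine and in C8 with its chlorine.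

How do the two arms of the chain compare? They differ in the halogen alone. Neither arm bears an alkyl or aryl group, and C1 and C9 carry hydrogen as their only substituent.

What is the molecule on the right? It is a ring of five carbon atoms with a hydroxyl group on one of them. The ring runs from the carbon with the hydroxyl group through C1, C8, C5 and C9 and back to that carbon. The carbon with the hydroxyl group is doubly bonded to C1. C8 keeps the chlorine and C5 keeps the fluorine, and both are drawn as stereocentres.

Which bonds change? One new bond forms, C5-C8, between the two carbons that carry the halogens, so the ring closes. C5-C9 drops to a single bond, and C1-C8 drops to a single bond as well. Neither of them is lost, and no bond breaks in this step. The carbon-oxygen bond also drops to a single bond, and the bond from that carbon to C1 rises to a double bond.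

What surrounds the new bond in the product? C5 has its fluorine, a hydrogen and C9 as neighbours, while C8 has its chlorine, a hydrogen and C1. Each end of C5-C8 therefore bears one halogen and one hydrogen.

Where does the formal positive charge stand? It stands on the oxygen on the left and on C9 on the right, where C9 carries one hydrogen.

A bond's progress is the share made of its change in Wiberg bond order from end to end of the path; the energies, electronic, in the gas phase, at B3LYP-D3(BJ)/def2-SVP, count from the minimum at the reactant end of the path. The barrier comes to 24.4 kcal/mol, the reaction energy to +19.2 kcal/mol. The saddle point has C5-C8 at 1.92 Å (bond order 0.51). The forming bond has come 56% of its way at the saddle point; the 134 steps of its class computed alike show a median of 40%, eight of ten between 33% and 50%: this step lies over the upper end of that span. Of these steps the half with a reaction energy of -5.8 kcal/mol or under has its saddle points at a median of 36%, the other half at 46%: in this class the bonds have come less far at the saddle points of the steps with the lower reaction energies; this step is of the half with the higher reaction energies. Over 154 classes computed alike the classes' saddle points lie at a median of 26% in the most downhill third of the classes, by their median reaction energies (-108.0 kcal/mol to -35.0 kcal/mol), of 39% in the middle third and of 51% in the third at the uphill end (-10.0 kcal/mol to +38.3 kcal/mol); this step's class, at -5.8 kcal/mol, stands in the last third; for related steps textbooks know this direction, the more downhill the earlier the saddle point, as the Hammond postulate. On a next step of this step's class allow for 10 points to either side of the class's median: eight of ten or more of its steps lie within that; less far the lower that next step's reaction energy.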